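`CCO[C:2]([c:8]1nc(C(C)C)[s:7][c:5]1-[c:6]1[c:4]([C:1]#N)ccc[cH:3]1)=O`

A: Start at the bond C5-C6 in this molecule: `CCO[C:2]([c:8]1nc(C(C)C)[s:7][c:5]1-[c:6]1[c:4]([C:1]#N)ccc[cH:3]1)=O`. It joins a thiazole to a benzene ring. The thiazole carries an ethyl ester at C8 and an isopropyl group on the carbon between its nitrogen and S7. The benzene ring carries a cyano group at C4.

B: The motion is the passage of two joined aromatic rings through one plane.

A: Then the neighbours of that bond decide the story. Who sits on each side?

B: Of the four atoms beside the axis, S7 is bare, C8 bears an acyl carbon, C3 bears a hydrogen and C4 bears a cyano group.

A: Good, that gives us two edges to watch. Where do the shapes and energies come from?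

B: Both geometries and energies were obtained with a neural network potential, OrbMol v2.

A: The drawing leaves the pairing open. As the two rings line up, which atoms pass which?

B: At the top of the barrier C8 faces C3 and S7 faces C4 At the top of the barrier the torsion angle C8-C5-C6-C4 comes to 180°

A: How far do the rings turn to reach that point?

B: The twist of one ring against the other goes from about 75° in the starting form to 1° at the top of the barrier and to about 70° in the final form

A: What do the two edges look like there?

B: At the top of the barrier, where C8 meets C3, C2···H3 is down to 2.23 Å On the edge where S7 faces C4, the closest contact at the top of the barrier is S7···C1 at 2.90 Å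

A: Does the ester stay still while this happens?

B: C2-C8 turns as well on the way

A: And the bond at the centre, with the angle beside it?

B: C5-C6 keeps the value 1.48 Å from start to end The angle S7-C5-C6 runs from 121° through 124° at the top of the barrier to 122°

A: Now the energies. What does the passage cost?

B: Values are gas-phase electronic energy, measured from the starting minimum. The whole turn costs a 6.5 kcal/mol barrier. The barrier rests on a single initial conformer.

A: What was that model trained on?

B: The potential imitates ωB97M-V/def2-TZVPD.

A: How do the two ends compare?

B: End minus start is 0.6 kcal/mol, too little to call one the lower

A: Is there a second way round, with the edges swapped?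

B: The passage with C8 facing C4 was not computed.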